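In `FC(F)(F)[C:5]([O:9][C@@H:3](C1CC1)[CH:7]=[CH2:8])=[NH:2]>>FC(F)(F)[C:5](=[O:9])[NH:2][CH2:8]/[CH:7]=[CH:3]\C1CC1`, N2-C8 has to be made and O9-C3 has to be broken: what else changes at these atoms, and how far does the barrier of such a step depend on the kind of calculation?

The step drawn here, read from left to right, is a [3,3]-sigmatropic rearrangement of an allylic imidate to an amide (the Overman type).

Let us take the reactant atom by atom. C5 is the imidate carbon: it carries a trifluoromethyl group, a double bond to N2 and a single bond to O9. N2 bears one hydrogen beside that double bond. O9 links C5 to C3. C3 is the stereocentre of the reactant, and it bears one hydrogen, a cyclopropyl group with its ring of three carbons, O9 and C7. C7 bears one hydrogen and is double-bonded to C8, a methylene end with two hydrogens. N2 and C8 stand at the two ends of an open chain of six atoms, running N2, C5, O9, C3, C7, C8, and the reactant has no bond between them.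

Now the changes. N2-C8 forms and O9-C3 breaks. In the same step, C5-O9 rises to a double bond, N2-C5 drops to a single bond, C3-C7 rises to a double bond and C7-C8 drops to a single bond. At the saddle point the reacting atoms form a ring of six atoms, a chair.

The product is an amide: C5 now bears O9 as its carbonyl oxygen, and N2 bears one hydrogen, C5 and C8. The new double bond joins C7 to C3 and is drawn cis, with the cyclopropyl group on C3 and the methylene carbon C8 on C7. C3 is a stereocentre no longer.

The geometries come from B3LYP-D3(BJ)/def2-SVP; the barriers, electronic energies in the gas phase, count from the reactant at its lowest located minimum.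

Between B3LYP-D3(BJ)/def2-SVP and B3LYP-D3(BJ)/def2-TZVP this step's barrier moves by -1.7 kcal/mol: from 30.4 kcal/mol to 28.7 kcal/mol.

The class's own record, 85 steps computed alike: a median move of -1.3 kcal/mol, eight of ten from -2.3 kcal/mol to -0.1 kcal/mol: this step lies inside that span.

Add the class's median to a barrier at B3LYP-D3(BJ)/def2-SVP: in eight of ten or more of these steps the sum lay within 1.2 kcal/mol of the barrier at B3LYP-D3(BJ)/def2-TZVP; on a next step of the class allow for as much.

This step's own sum, 29.1 kcal/mol, misses its barrier at B3LYP-D3(BJ)/def2-TZVP by 0.4 kcal/mol: within the allowance. This step's barrier is better taken from ωB97M-V/def2-TZVP, which on the same geometries gives 35.8 kcal/mol.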